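Let us begin with what the forecaster could see, and what it could not. It saw the reactant `[H]/[N:9]=[C:6](/C)[CH2:7][NH:8][CH2:5]C`, the three products `C=N`, `CC` and `CC#N`, and the list of bonds that change. It saw no energy, no distance and no bond order from any calculation.

You can read the bookkeeping off the drawings yourself. H9 sits on the imine nitrogen N9 in the reactant and on C5 in the ethane product. So N9-H9 breaks and C5-H9 forms. C7-C6 breaks, and C5-N8 breaks. How many atoms are involved? Six: H9, N9, C6, C7, N8 and C5, and at the transition state they form a ring of six atoms. Here is the whole step with its labels: `C/[C:6](=[N:9]/[H])[CH2:7][NH:8][CH2:5]C>>[NH:8]=[CH2:7].C[CH3:5].C[C:6]#[N:9]`.

What did the forecaster make of this? The forecaster reasoned that nothing in the structure would make the step easy. It thought that the carbon receiving the hydrogen would be an unactivated saturated one, and that the carbon-carbon bond to be lost would be an ordinary single bond. It reasoned that the lone pair on the amine nitrogen would give little push. The forecaster judged the new nitrile triple bond to be the main driving force, and it expected that bond to be only partly developed at the transition state. The forecaster pictured a retro-ene type fragmentation, and it expected a barrier typical of that family. For the geometry, it expected the carbon-carbon bond to be well stretched, while the bond from nitrogen to hydrogen should be only partly broken. The forecaster thought the two sides would be close to balanced in energy, so it expected a central transition state.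

Now to the calculation, geometry before energy. The saddle point shows lengths of 1.36 Å for C5-H9 and 1.26 Å for N9-H9 and 1.77 Å for C7-C6 and 2.44 Å for C5-N8 at the transition state. Distances say one thing; how about the bonding itself? A word on definitions: the bond orders are of Wiberg's kind, in the IAO basis and the charges are IAO charges, at B3LYP-D3(BJ)/def2-SVP on the data set's geometries. On the two bonds of the hydrogen: C5-H9 has made 45% of its change in bond order at the transition state, and N9-H9 has made 49% of its change in bond order. On the two bonds between heavy atoms: C7-C6 has made 34% of its change in bond order, and C5-N8 has made 68% of its change in bond order. The calculation also gives an overall figure: on average the four forming and breaking bonds stand at 49% of their change in bond order. For the two remaining bonds of the ring the calculation gives a C6-N9 bond order of 2.21 and a C7-N8 bond order of 1.40.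

How high is the saddle point? You need a convention before any energy: unless something else is named, an energy here is an electronic energy at B3LYP-D3/TZVP in the gas phase, and a barrier is counted from the reactant as the data set optimised it on its own. The energies are the RGD1 data set's own, at B3LYP-D3/TZVP; the set assigned the saddle point to this reaction with a trained classifier and reports no path followed from it at a DFT level; bond orders and charges are ours, at B3LYP-D3(BJ)/def2-SVP on the data set's geometries. The calculation gives an 87.6 kcal/mol barrier in electronic energy at B3LYP-D3/TZVP in the gas phase (above the reactant as the data set optimised it on its own). For the balance of the two sides it gives a 19.4 kcal/mol reaction energy in electronic energy at B3LYP-D3/TZVP in the gas phase (between the molecules of the two sides, each as the data set optimised it on its own). At this level, the calculation puts the separate products further uphill than the forecaster's guess of a near balance. For the way back it gives a reverse barrier of 68.2 kcal/mol in electronic energy at B3LYP-D3/TZVP in the gas phase (above the separate products, each as the data set optimised it on its own).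

That leaves the verdicts, item by item. On the barrier: the blind forecast of 52.0 kcal/mol for the barrier in electronic energy at B3LYP-D3/TZVP in the gas phase (above the reactant as the data set optimised it on its own) was 35.6 kcal/mol too low. On the bond from nitrogen to hydrogen: the blind forecast of 1.30 Å for N9-H9 at the transition state was 0.04 Å too long, which counts as a hit. On the carbon-carbon bond: the forecast of 2.12 Å for C7-C6 was 0.35 Å too long. On the position of the transition state: the blind forecast that the transition state would be central holds: this is a central transition state.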